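Student: In `[O:6]=[C:7](O)CO[CH:9](O)[OH:4]` going to `O=C(O)OCC(O)O`, two hydrogens change places in the same step; how do I follow that along the path?

Tutor: Start with the ring of atoms in which the bonds change. Going round it, you meet C9, H9, C7, O6, H4 and O4, and O4 is bonded to C9 again, so the reacting atoms close a ring of six. Here is the reaction with its labels: `O[C:7](CO[CH:9](O)[OH:4])=[O:6]>>O[CH:7](CO[C:9](O)=[O:4])[OH:6]`. In the reactant, C9 carries H9 and the hydroxyl group made of O4 and H4, while C7 is the carbon of the acid group, drawn with a double bond to O6. In the product, the former H9 sits on C7 and the former H4 sits on O6.

Now read off the bonds. C7-H9 forms and O6-H4 forms. C9-H9 breaks and O4-H4 breaks. C9-O4 rises to a double bond, and C7-O6 drops to a single bond. One hydrogen goes from carbon to carbon, the other from oxygen to oxygen, on opposite sides of the ring.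

That leaves the open questions. Does the path run through an intermediate? Where on it does the transition state lie? How do the two bonds to H4 compare there? How high is the climb?

Two conventions are needed to begin with. For the energies, the level is B3LYP-D3(BJ)/def2-SVP in the gas phase and the energies are given in electronic energy, unless something else is named; a barrier is counted from the minimum at the reactant end of the path. For the rest, the charges are IAO charges and the bond orders are of Wiberg's kind, in the IAO basis.

Walk in from the reactant end and look at the distances from the two hydrogens to their old partners and to their new ones. 2% into the stretch of the path in which the bonds change, the electronic energy at B3LYP-D3(BJ)/def2-SVP in the gas phase stands at 17.5 kcal/mol above the minimum at the reactant end of the path; C7-H9 is 1.92 Å long (bond order 0.05), O6-H4 is 1.59 Å long (0.13), C9-H9 is 1.12 Å long (0.85), O4-H4 is 1.00 Å long (0.73).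

On the question of an intermediate, the path runs in one stage. As for the top of the path, the transition state comes at 39% of the stretch of the path in which the bonds change. Counting the bond changes themselves, judged by how far the bond changes have come, the transition state is central. For the hydrogen that travels between the oxygens, at the transition state, O6-H4 and O4-H4 are about equally far along.

The next place to look lies beyond the top. Ask again to which atom each hydrogen stands closer, and compare the four bond orders with those you saw at the start. 49% into the stretch of the path in which the bonds change, the electronic energy at B3LYP-D3(BJ)/def2-SVP in the gas phase stands at 34.3 kcal/mol above the minimum at the reactant end of the path; C7-H9 is 1.24 Å long (bond order 0.69), O6-H4 is 1.07 Å long (0.59), C9-H9 is 1.61 Å long (0.19), O4-H4 is 1.36 Å long (0.27).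

What remains is the height of the climb itself. The search for the saddle point yields a barrier in electronic energy above the minimum at the reactant end of the path at B3LYP-D3(BJ)/def2-SVP in the gas phase that comes to 41.5 kcal/mol. A single-point energy on the same geometries gives a barrier in electronic energy above the minimum at the reactant end of the path at ωB97M-V/def2-TZVP//B3LYP-D3(BJ)/def2-SVP in the gas phase that comes to 46.5 kcal/mol.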